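Let us start with the bonds, and you can follow them on `O=[N:8][O:4][N:3](O)[OH:2]`. O2-N8 forms. O4-N8 breaks, and N3-O2 breaks as well. N3-O4, drawn single in the starting molecule, rises to a double bond in the product. What comes out? Two molecules with the same drawing: `O[N:3]=[O:4]`, which keeps N3 and O4, and `O=[N:8][OH:2]`, which carries N8 and its new hydroxyl oxygen O2. Look at what that means: the hydroxyl group on N3 moves over to N8 as a whole, and the bridging oxygen O4 stays with N3.

How are the reacting atoms arranged at the saddle point? O2, N3, O4 and N8 form a ring of four atoms there. The saddle point and the minima on both sides of it were optimised at B3LYP-D3(BJ)/def2-SVP, and every other level is a single point on those geometries.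

Now you can put the questions. How high is the barrier at the geometry's own level? What do the other levels make of the same saddle point? And what does the dispersion term contribute?

One convention before any energy: energies are given in electronic energy at B3LYP-D3(BJ)/def2-SVP in the gas phase, unless something else is named, and a barrier is counted from the minimum at the reactant end of the path.

Here are the barriers, one level after another: on the geometries optimised at B3LYP-D3(BJ)/def2-SVP, the saddle point's and those of the minima on both sides, the barrier in electronic energy above the minimum at the reactant end of the path in the gas phase comes to 15.3 kcal/mol at B3LYP-D3(BJ)/def2-SVP, 15.9 kcal/mol at B3LYP/def2-SVP, 29.4 kcal/mol at M06-2X/def2-TZVP and 24.9 kcal/mol at ωB97M-V/def2-TZVP.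

What about the reaction energy? At the geometry's own level the calculation finds a reaction energy of -39.0 kcal/mol in electronic energy between the minima at the two ends of the path at B3LYP-D3(BJ)/def2-SVP in the gas phase. Leaving out the dispersion term gives a reaction energy of -39.9 kcal/mol in electronic energy between the minima at the two ends of the path at B3LYP/def2-SVP//B3LYP-D3(BJ)/def2-SVP in the gas phase. Next in line you have a reaction energy of -34.3 kcal/mol in electronic energy between the minima at the two ends of the path at M06-2X/def2-TZVP//B3LYP-D3(BJ)/def2-SVP in the gas phase. The remaining level yields a reaction energy of -36.7 kcal/mol in electronic energy between the minima at the two ends of the path at ωB97M-V/def2-TZVP//B3LYP-D3(BJ)/def2-SVP in the gas phase.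

Now the shifts against the geometry's own level, in the same order. As for the dispersion term, at B3LYP-D3(BJ)/def2-SVP, in electronic energy, the D3(BJ) dispersion term moves the barrier, counted from the minimum at the reactant end of the path, by 0.7 kcal/mol, which counts as about the same. For the next level, going from B3LYP-D3(BJ)/def2-SVP to M06-2X/def2-TZVP//B3LYP-D3(BJ)/def2-SVP, in electronic energy in the gas phase, raises the barrier, counted from the minimum at the reactant end of the path, by 14.1 kcal/mol. And to finish the round, going from B3LYP-D3(BJ)/def2-SVP to ωB97M-V/def2-TZVP//B3LYP-D3(BJ)/def2-SVP, in electronic energy in the gas phase, raises the barrier, counted from the minimum at the reactant end of the path, by 9.6 kcal/mol.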